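As drawn, the reaction is `C[c:4]1[n:1][cH:3][cH:2][n:8][n:5]1.CO/[CH:9]=[CH:7]/C=O>>CO[C@@H:9]1[C@:4]2(C)[N:1]=[CH:3][C@@H:2]([N:8]=[N:5]2)[C@H:7]1C=O`. In the six-membered ring, C4 carries a methyl group and sits between N1 and N5, while C2 carries a hydrogen and sits between C3 and N8. In the open-chain partner, C9 carries the methoxy group, C7 carries the aldehyde group, and the two carbons share a double bond. C4-C9 and C2-C7 are the two new bonds, C7-C9 drops to a single bond, and the product is a bicycle in which N5-N8 and N1-C3 are drawn as double bonds.

The step drawn here, read from left to right, is a Diels-Alder reaction of an azine with an alkene.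

The forecaster reasoned that the three ring nitrogens would make the ring the acceptor, with the alkene as the donor. One would expect the aldehyde on C7 to mute the push of the methoxy group on C9, and that should raise the barrier noticeably. The forecaster reasoned that the methyl group on C4 should cost some energy at a carbon turning quaternary. It expected a barrier pushed up by both costs. The forecaster thought that two new sigma bonds would partly repay the lost stabilization of the ring. It expected a smaller gain than with a carbocyclic diene, since the product would be a bicycle with an azo bridge. It concluded that the reaction should run downhill.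

Now for the energies: what follows is electronic energy at ωB97M-V/def2-TZVP on geometries from B3LYP-D3(BJ)/def2-SVP in the gas phase, with each barrier counted from the separated molecules, wherever nothing else is named. The calculation places the saddle point at a 28.6 kcal/mol barrier above the separated molecules, in electronic energy at ωB97M-V/def2-TZVP//B3LYP-D3(BJ)/def2-SVP in the gas phase. The blind forecast of 27.0 kcal/mol for the barrier in electronic energy above the separated molecules at ωB97M-V/def2-TZVP//B3LYP-D3(BJ)/def2-SVP in the gas phase proved 1.6 kcal/mol too low, which counts as a hit.

Starting from that bare figure, the zero-point correction brings a 29.7 kcal/mol barrier above the separated molecules, in electronic energy with zero-point energy at ωB97M-V/def2-TZVP//B3LYP-D3(BJ)/def2-SVP in the gas phase. Enthalpy comes to a 29.0 kcal/mol barrier above the separated molecules, in enthalpy at ωB97M-V/def2-TZVP//B3LYP-D3(BJ)/def2-SVP in the gas phase. The harmonic treatment of free energy yields a 43.8 kcal/mol barrier above the separated molecules, in free energy (harmonic, 1 atm) at ωB97M-V/def2-TZVP//B3LYP-D3(BJ)/def2-SVP in the gas phase. The low-mode treatment yields a 43.9 kcal/mol barrier above the separated molecules, in free energy (low modes after Grimme, 1 atm) at ωB97M-V/def2-TZVP//B3LYP-D3(BJ)/def2-SVP in the gas phase. A standard state is the reference concentration or pressure at which a free energy is quoted, for a dissolved species a fixed molarity and for a gas a fixed pressure. On the molar standard state, the harmonic treatment has a 41.9 kcal/mol barrier above the separated molecules, in free energy (harmonic, 1 M) at ωB97M-V/def2-TZVP//B3LYP-D3(BJ)/def2-SVP in the gas phase. The low-mode treatment then has a 42.0 kcal/mol barrier above the separated molecules, in free energy (low modes after Grimme, 1 M) at ωB97M-V/def2-TZVP//B3LYP-D3(BJ)/def2-SVP in the gas phase.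

Next comes the level of theory. One set of structures, the saddle point and the minima on both sides as optimised at B3LYP-D3(BJ)/def2-SVP, gives a barrier in electronic energy above the separated molecules in the gas phase of 24.4 kcal/mol at B3LYP-D3(BJ)/def2-SVP, 24.2 kcal/mol at B3LYP-D3(BJ)/6-31G(d), 28.6 kcal/mol at M06-2X/def2-TZVP, 28.6 kcal/mol at ωB97X-D/6-311+G(d,p) and 28.6 kcal/mol at ωB97M-V/def2-TZVP. Measured against the level of the geometries, going from B3LYP-D3(BJ)/def2-SVP to M06-2X/def2-TZVP//B3LYP-D3(BJ)/def2-SVP, in electronic energy in the gas phase, raises the barrier, counted from the separated molecules, by 4.2 kcal/mol, and going from B3LYP-D3(BJ)/def2-SVP to ωB97X-D/6-311+G(d,p)//B3LYP-D3(BJ)/def2-SVP, in electronic energy in the gas phase, raises the barrier, counted from the separated molecules, by 4.2 kcal/mol. The smaller basis set gives this account: going from B3LYP-D3(BJ)/def2-SVP to B3LYP-D3(BJ)/6-31G(d)//B3LYP-D3(BJ)/def2-SVP, in electronic energy in the gas phase, moves the barrier, counted from the separated molecules, by 0.2 kcal/mol: the two values count as about the same.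

The last question is what a surrounding medium does to the climb. Acetonitrile comes first: at B3LYP-D3(BJ)/def2-SVP, in electronic energy, a conductor-like polarizable continuum model of acetonitrile in place of the gas phase raises the barrier, counted from the separated molecules, by 2.2 kcal/mol, and at B3LYP-D3(BJ)/def2-SVP, in electronic energy, the SMD (solvation model based on density) continuum model of acetonitrile in place of the gas phase raises the barrier, counted from the separated molecules, by 2.2 kcal/mol. Toluene comes next: at B3LYP-D3(BJ)/def2-SVP, in electronic energy, a conductor-like polarizable continuum model of toluene in place of the gas phase raises the barrier, counted from the separated molecules, by 1.2 kcal/mol, and at B3LYP-D3(BJ)/def2-SVP, in electronic energy, the SMD (solvation model based on density) continuum model of toluene in place of the gas phase raises the barrier, counted from the separated molecules, by 2.4 kcal/mol.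

That leaves where the step leads. The path ends on a reaction energy of 2.8 kcal/mol between the minima at the two ends of the path, in electronic energy at ωB97M-V/def2-TZVP//B3LYP-D3(BJ)/def2-SVP in the gas phase. The geometry level has a reaction energy of 10.2 kcal/mol between the minima at the two ends of the path, in electronic energy at B3LYP-D3(BJ)/def2-SVP in the gas phase. The separated species show a reaction energy of -6.3 kcal/mol between the separate, relaxed molecules of the two sides, in electronic energy at ωB97M-V/def2-TZVP//B3LYP-D3(BJ)/def2-SVP in the gas phase. The blind forecast of -14.0 kcal/mol for the reaction energy in electronic energy between the separate, relaxed molecules of the two sides at ωB97M-V/def2-TZVP//B3LYP-D3(BJ)/def2-SVP in the gas phase proved 7.7 kcal/mol too low.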